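`CC(=O)/[CH:8]=[N+:5](/C)[O-:2].CCO[C:4]#[CH:3]`

The ring of atoms in which the bonds change has five members, O2, N5 and C8 from the one molecule and C4 and C3 from the other, in the reaction `CC(=O)/[CH:8]=[N+:5](/C)[O-:2].CCO[C:4]#[CH:3]>>CCO[C:4]1=[CH:3][O:2][N:5](C)[C@@H:8]1C(C)=O`. As drawn, from left to right, this step is a 1,3-dipolar cycloaddition of a nitrone to an alkyne. The nitrone carries an acetyl group on C8 and a methyl group on N5; the alkyne carries an ethoxy group on C4 and a hydrogen on C3. Two bonds form: C8-C4 joins the two carbon ends, and O2-C3 closes the ring. As drawn, C8-N5 drops to a single bond, and C4-C3 goes from a triple to a double bond. The saddle point has the s-trans shape: the non-reacting carbonyl group on C8 has its oxygen on the side of its bond to C8 away from the double bond C8-N5.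

How high is the barrier of this step, from where is it counted, and how far does the number move with the level of theory? Here the level is ωB97M-V/def2-TZVP//B3LYP-D3(BJ)/def2-SVP in the gas phase, energies are told in electronic energy and a barrier is measured from the separated molecules, save where something else is named. The calculation gives the step a 13.5 kcal/mol barrier at ωB97M-V/def2-TZVP//B3LYP-D3(BJ)/def2-SVP in the gas phase, in electronic energy, above the separated molecules. The two molecules also meet in a complex, the minimum at the reactant end of the path, and this minimum is a starting point of its own. The same saddle point then carries a 20.1 kcal/mol barrier at ωB97M-V/def2-TZVP//B3LYP-D3(BJ)/def2-SVP in the gas phase, in electronic energy, above the complex of the two partners. How far apart do the two zeros lie on the level of the geometries? Counted from the complex of the two partners the barrier in electronic energy at B3LYP-D3(BJ)/def2-SVP in the gas phase is 8.5 kcal/mol higher than counted from the separated molecules. One caution: in a basis of this size each partner borrows the other's basis functions once the two are close, which lowers the complex and the transition state by a few kcal/mol against the separated molecules (basis-set superposition).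

The next variable is the level of theory, with the structures held fixed. What does each level give on the same geometries? The barrier in electronic energy above the separated molecules in the gas phase, always with the saddle point and the minima on both sides as optimised at B3LYP-D3(BJ)/def2-SVP, comes to 9.5 kcal/mol at B3LYP-D3(BJ)/def2-SVP, 12.4 kcal/mol at PBE0-D3(BJ)/def2-TZVP, 12.0 kcal/mol at ωB97X-D/def2-SVP, 16.8 kcal/mol at ωB97X-D/def2-TZVP and 13.5 kcal/mol at ωB97M-V/def2-TZVP. The shift of each level is counted from the level of the optimisation itself. In the first comparison, with B3LYP-D3(BJ)/def2-SVP as the reference, PBE0-D3(BJ)/def2-TZVP//B3LYP-D3(BJ)/def2-SVP gives a barrier, counted from the separated molecules, that is 2.9 kcal/mol higher, in electronic energy in the gas phase. In the second, with B3LYP-D3(BJ)/def2-SVP as the reference, ωB97X-D/def2-SVP//B3LYP-D3(BJ)/def2-SVP gives a barrier, counted from the separated molecules, that is 2.5 kcal/mol higher, in electronic energy in the gas phase. In the third, with B3LYP-D3(BJ)/def2-SVP as the reference, ωB97X-D/def2-TZVP//B3LYP-D3(BJ)/def2-SVP gives a barrier, counted from the separated molecules, that is 7.3 kcal/mol higher, in electronic energy in the gas phase.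

Where does the step lead? The product `CCOC1=CON(C)[C@@H]1C(C)=O` holds a five-membered ring in which oxygen and nitrogen are neighbours. The path has a -39.9 kcal/mol reaction energy at B3LYP-D3(BJ)/def2-SVP in the gas phase, in electronic energy, between the minima at the two ends of the path. The step has a -45.1 kcal/mol reaction energy at ωB97M-V/def2-TZVP//B3LYP-D3(BJ)/def2-SVP in the gas phase, in electronic energy, between the minima at the two ends of the path.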